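`CC(=O)/[CH:5]=[N+:6](/C)[O-:7].c1cc([C:3]#[CH:1])ccn1>>CC(=O)[C@@H:5]1[N:6](C)[O:7][CH:1]=[C:3]1c1ccncc1`

`CC(=O)/[CH:5]=[N+:6](/C)[O-:7].N#CC[C:3]#[CH:1]>>CC(=O)[C@@H:5]1[N:6](C)[O:7][CH:1]=[C:3]1CC#N`

Each of the two reactions drawn here, read from left to right, is a 1,3-dipolar cycloaddition of a nitrone to an alkyne.

Single change between the two: the group on C3 of the alkyne. In the 4-pyridyl member it is a pyridine ring, attached through the carbon opposite its ring nitrogen; in the cyanomethyl member it is a methylene carrying a cyano group. So the varied group stands directly on a reacting atom, one that gains a bond. C1, the other alkyne carbon, is the terminal one and carries a hydrogen. The nitrone is the same in both members. C5 carries a hydrogen and an acetyl group and is double-bonded to N6; N6 carries a methyl group and the formal positive charge; O7 is attached to N6 and has the formal negative charge.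

Two bonds form: C5-C3 and O7-C1. No bond breaks. C5-N6 drops to a single bond, and C3-C1 goes from triple to double. Each product is a neutral ring of five atoms, running C5, N6, O7, C1, C3, with its one double bond between C3 and C1. C5 is now a stereocentre, drawn as a single configuration, and still carries the acetyl group. The 4-pyridyl member's product has the pyridine ring on C3; the cyanomethyl member's product has the cyanomethyl group there.

The kind of energy and the level stay the same throughout: electronic energy, at B3LYP-D3(BJ)/def2-SVP; no structure is optimised anew in the solvent model: the geometries are the gas-phase ones; no lower barrier is named where the two lie within 1.0 kcal/mol; the zero of both barriers is the separated molecules.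

For the 4-pyridyl member the barrier in the gas phase is 7.7 kcal/mol, for the cyanomethyl member it is 5.1 kcal/mol; the gap is 2.6 kcal/mol, and the lower barrier is the cyanomethyl member's.

In a conductor-like polarizable continuum model of toluene the barrier is 9.3 kcal/mol for the 4-pyridyl member and 8.1 kcal/mol for the cyanomethyl member: the cyanomethyl member has the lower one, by 1.2 kcal/mol.

The barriers move by +1.6 kcal/mol for the 4-pyridyl member and by +3.0 kcal/mol for the cyanomethyl member between the gas phase and the conductor-like model of toluene: the gap (the cyanomethyl member's barrier less the 4-pyridyl member's) goes from -2.6 kcal/mol to -1.2 kcal/mol and so moves by 1.4 kcal/mol.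

For the 266 pairs counted in this class, which 274 reactions make up, a barrier's move has a median size of 2.2 kcal/mol, a gap's move one of 0.2 kcal/mol, and eight of ten gaps move by no more than 0.4 kcal/mol; the order that is called in the gas phase, in 183 pairs, stands in the conductor-like model of toluene in 173, is turned round in none and is too close to call in 10; this pair is among those counted.

If a further pair of this class is in question, take the gap in the gas phase as the estimate of the gap in the conductor-like model of toluene, usually to within 0.4 kcal/mol; the barriers themselves move at least twice as far: 2.2 kcal/mol in the median against 0.2 kcal/mol; the 0.4 kcal/mol comes from the spread of the gaps' moves and holds nothing of the error of the continuum model.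

Worked on this pair: a move of 1.4 kcal/mol, beyond the 0.4 kcal/mol that eight of ten keep; the order of the two holds, with the cyanomethyl member the lower in the gas phase as in the conductor-like model of toluene.

How often such an estimate holds was counted on some computed cases of the class; for further cases it may hold less often.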